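`CCC[C:9]#[N+:3][S-:1].C=CC[CH:4]=[CH2:7]>>C=CC[C@H:4]1[S:1][N:3]=[C:9](CCC)[CH2:7]1`

`COC(=O)C[C:9]#[N+:3][S-:1].C=CC[CH:4]=[CH2:7]>>C=CC[C@@H:4]1[S:1][N:3]=[C:9](CC(=O)OC)[CH2:7]1`

The pair shown is made of two reactions of a single class: each time, from left to right as drawn, a 1,3-dipolar cycloaddition of a nitrile sulfide to an alkene.

The propyl member and the (methoxycarbonyl)methyl member share the same alkene partner, a five-carbon chain with a double bond at each end, and the same nitrile sulfide unit, in which C9 is triply bonded to N3 and N3 carries S1. The left-hand side of each reaction holds these two separate molecules, with a positive formal charge on N3 and a negative one on S1. The double bond that reacts is C7-C4, with C7 as the end carbon of the chain. The right-hand side of each reaction holds one neutral molecule with a five-membered ring made of S1, N3, C9, C7 and C4. C9-C7 forms and S1-C4 forms, and these two new bonds close the ring. C7-C4 drops to a single bond. C9-N3 is a triple bond on the left and a double bond on the right. The one group that is changed sits on C9, on both sides of the reaction, so it stands directly on an atom whose bonds change. In the propyl member it is a propyl group. In the (methoxycarbonyl)methyl member a methylene carbon is attached to C9, and the ester group stands one atom further off.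

Structures are not part of the comparison: reactants and products are those optimised at B3LYP-D3(BJ)/def2-SVP for both levels; lower means further towards the negative; at 1.0 kcal/mol or less apart, two reaction energies are too close to call; neither the kind of energy nor the medium changes: each number is an electronic reaction energy in the gas phase; either member's reaction energy is a difference between the separate, relaxed molecules of the two sides: right-hand side less left-hand side.

At M06-2X/def2-TZVP, -47.4 kcal/mol is computed as the reaction energy of the propyl member, -52.2 kcal/mol as that of the (methoxycarbonyl)methyl member, so that the (methoxycarbonyl)methyl member lies 4.8 kcal/mol lower.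

At ωB97M-V/def2-TZVP the propyl member shows a reaction energy of -52.7 kcal/mol, the (methoxycarbonyl)methyl member one of -57.8 kcal/mol, so that the (methoxycarbonyl)methyl member lies 5.1 kcal/mol lower.

The difference, the (methoxycarbonyl)methyl member's reaction energy less the propyl member's, is itself a reaction energy: that of a formal exchange, the (methoxycarbonyl)methyl member's reaction run forwards and the propyl member's run backwards.

From M06-2X/def2-TZVP to ωB97M-V/def2-TZVP, -5.3 kcal/mol is the shift of the propyl member's reaction energy and -5.6 kcal/mol that of the (methoxycarbonyl)methyl member's; the difference between the two changes by 0.3 kcal/mol, from -4.8 kcal/mol to -5.1 kcal/mol.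

Within the class (1,143 counted pairs from 638 reactions), signs aside, the median is 6.0 kcal/mol for a reaction energy's shift and 0.4 kcal/mol for a difference's change, and 0.8 kcal/mol bounds the change in eight pairs out of ten; of 896 pairs with a lower member at M06-2X/def2-TZVP, that member is still the lower at ωB97M-V/def2-TZVP in 829, the other one in none, and the call is too close in 67; this pair is one of the pairs counted for the class.

For a pair of the class that was not counted, carry the difference at M06-2X/def2-TZVP over unchanged; eight times out of ten the difference at ωB97M-V/def2-TZVP lies within 0.8 kcal/mol of that; the lower member stays the lower in 829 of 896 pairs that can be ranked; a difference changes by 0.4 kcal/mol in the median, a reaction energy on its own shifts by 6.0 kcal/mol: at least twice as much; the counts compare one setting with the other and give no verdict on either level.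

In this pair the difference changes by 0.3 kcal/mol, within the rule's 0.8 kcal/mol; and the (methoxycarbonyl)methyl member keeps the lower reaction energy from M06-2X/def2-TZVP to ωB97M-V/def2-TZVP.

How often such an estimate holds was counted on some computed cases of the class; for further cases it may hold less often.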